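What sits on and next to the reacting atoms can be read off the drawing: `C=[C:7](C)[C:9](N)(N)/[CH:2]=[CH:6]\[CH3:5]>>N[C:9](N)=[CH:2][CH:6]=[CH2:5].C=[CH:7]C`. A class here gathers steps in which the same bonds change; in this step a carbon-hydrogen bond forms, a carbon-carbon bond breaks, a carbon-hydrogen bond breaks, two carbon-carbon single bonds become double bonds and a carbon-carbon double bond becomes a single bond; its fellow members are steps that start from one molecule, from two public data sets, recomputed here. Of a structure only the changing bonds, and which of them have an atom in common, decide on membership; 9 non-hydrogen atoms is the largest member's size.

Which groups stand at the reacting atoms? The reactant is one open-chain molecule built around C9, a saturated carbon that bears two amino groups and has two carbon neighbours. One neighbour is C7, the central carbon of an isopropenyl group, which carries a methyl group and a double bond to a methylene end. The other neighbour is C2, a vinylic carbon with one hydrogen, double-bonded to C6. C6 also bears one hydrogen and is joined to C5, the carbon of a methyl group, and H5 is one of that group's three hydrogens. The drawing places C9 and C5 cis across the C2-C6 double bond.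

Which bonds change? C5-H5 breaks and C7-H5 forms. C9-C7 breaks. C5-C6 rises to a double bond, C2-C6 drops to a single bond, and C9-C2 rises to a double bond. At the saddle point the reacting atoms H5, C5, C6, C2, C9 and C7 form a ring of six atoms.

What comes out? Two molecules: a diene whose end carbon C9 bears both amino groups and whose opposite end is the methylene carbon C5, and propene, whose C7 bears the former H5 where C9 stood.

Measured from the minimum at the reactant end of the path, the two barriers share one level, B3LYP-D3(BJ)/def2-SVP, which also gave geometries and harmonic frequencies; the gas counts as ideal, 1 atm, 298.15 K; in this class one molecule passes through the saddle point. From electronic to Gibbs free energy a barrier adds three changes: zero-point energy, thermal enthalpy, and entropy times minus the temperature. For this step the calculation gives 50.2 kcal/mol in electronic energy and 46.3 kcal/mol in free energy: its correction is -3.9 kcal/mol. Four in five of 30 counted steps of the class show a correction from -5.5 kcal/mol to -2.7 kcal/mol, median -4.2 kcal/mol; this step's correction lies inside that range. For a further step of the class: its electronic barrier less 4.2 kcal/mol, margin 1.5 kcal/mol: enough in at least four of five counted steps. Here: 46.0 kcal/mol with the median correction, 46.3 kcal/mol by the calculation: 0.3 kcal/mol apart, inside the margin. With the geometries unchanged, a better level, ωB97M-V/def2-TZVP, gives this step an electronic barrier of 60.6 kcal/mol.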